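What happens to each atom and bond when these two molecules meet?

Start with the groups on the reacting atoms in `C[C:2]#[N+:4][O-:6].c1coc([CH:7]=[S:5])n1>>C[C:2]1=[N:4][O:6][C@@H:7](c2ncco2)[S:5]1`: C2 carries a methyl group, and C7 carries a hydrogen and an oxazole ring. As drawn, from left to right, this step is a 1,3-dipolar cycloaddition of a nitrile oxide to a thiocarbonyl group.

Two molecules stand on the left. The first is the nitrile oxide, with C2 triple-bonded to N4, a formal positive charge on N4, and a formal negative charge on O6, which is bonded to N4. The second is the thiocarbonyl partner, with C7 double-bonded to S5. Its oxazole ring has five atoms and is joined to C7 through the ring carbon between the ring oxygen and the ring nitrogen.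

One molecule stands on the right, with a new five-membered ring of C2, N4, O6, C7 and S5. C2-S5 and O6-C7 are the two new bonds. S5-C7 drops to a single bond, and C2-N4, drawn triple on the left, is drawn double on the right. No pair of atoms bonded on the left is unbonded on the right. The formal charges on N4 and O6 are gone. C7 now carries four different groups, namely hydrogen, the oxazole ring, O6 and S5, and is drawn with one definite configuration.

Reaction energies are differences between the separate, relaxed molecules of the two sides; electronic energies in the gas phase are used throughout; both levels are run on one set of geometries, from B3LYP-D3(BJ)/def2-SVP. From B3LYP-D3(BJ)/def2-SVP to B3LYP-D3(BJ)/def2-TZVP this step's reaction energy goes from -35.6 kcal/mol to -33.7 kcal/mol; the shift is +1.9 kcal/mol. In this class, with 71 steps counted, the median shift is +2.3 kcal/mol, with eight of ten between +1.0 kcal/mol and +3.2 kcal/mol; this step, one of those counted, lies inside that span. For a further step of this class, the reaction energy at B3LYP-D3(BJ)/def2-TZVP is estimated as the one at B3LYP-D3(BJ)/def2-SVP plus 2.3 kcal/mol; the margin is 1.3 kcal/mol (how far the span above reaches from its median); the margin is on the shift between the two levels alone, not on how accurate either level is. For this step the rule yields -35.6 kcal/mol plus 2.3 kcal/mol, that is -33.3 kcal/mol; the value computed at B3LYP-D3(BJ)/def2-TZVP is -33.7 kcal/mol; the difference, 0.4 kcal/mol, is inside the margin. On the same geometries the more reliable ωB97M-V/def2-TZVP gives this step a reaction energy of -45.0 kcal/mol.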